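Which bonds change in the step `CC(=O)[CH:8]=[N+:3]=[N-:4].CC(C)N(C)[C:2]#[N:7]>>CC(=O)[C@@H:8]1[N:3]=[N:4][N:7]=[C:2]1N(C)C(C)C`, what does its transition state look like, and how high is its barrier?

C8 carries one hydrogen and a carbonyl group with a methyl group on it, and it is bonded to N3, which is bonded in turn to the terminal atom N4. C2 carries a nitrogen with a methyl and an isopropyl group on it, and it is triply bonded to N7, the other terminal atom. Each of the two carbon atoms that react therefore bears substituents, and the two terminal nitrogen atoms bear none. Partner A is `CC(=O)[CH:8]=[N+:3]=[N-:4]`, which bears N3, N4 and C8, and partner B is `CC(C)N(C)[C:2]#[N:7]`, which bears C2 and N7. The step drawn here, read from left to right, is a 1,3-dipolar cycloaddition of a diazo compound to a cyano group.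

Comparing the drawings, two bonds form: C8-C2 and N4-N7. They close a ring of five atoms: C8, N3, N4, N7 and C2. C8-N3 drops to a single bond, and C2-N7 drops to a double bond. Two questions are open: how far have the new bonds come at the saddle point, and where does that point lie between the two ends of the path?

Charges are IAO charges and bond orders are Wiberg bond orders in the IAO basis, at B3LYP-D3(BJ)/def2-SVP. The optimised saddle point has C8-C2 at 2.07 Å and N4-N7 at 2.12 Å at the transition state. For the new bonds, the bond order of N4-N7 at the transition state, 0.35, is smaller than that of C8-C2, 0.41. As progress, C8-C2 stands at 42% of its change in bond order at the transition state, and N4-N7 stands at 30% of its change in bond order. The saddle point also has a bond order of 1.16 for C8-N3 and a bond order of 2.27 for C2-N7. The saddle point is early, and along the path the bonds change in one stage. The same structure has a synchronicity of 0.84 at the transition state.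

Which partner gives electrons on the way to this point? Partner A has given up 0.12 e of charge at the transition state, and partner B has taken up 0.12 e of charge at the transition state.

Energies come next. The setting, unless another is named: electronic energy, ωB97M-V/def2-TZVP//B3LYP-D3(BJ)/def2-SVP, the gas phase, with a barrier measured from the complex of the two partners. What does it cost to bend each partner into shape? The electronic distortion energy of partner A at B3LYP-D3(BJ)/def2-SVP in the gas phase, 27.1 kcal/mol, is larger than that of partner B, 15.8 kcal/mol. How high is the barrier itself? The calculation gives a 31.6 kcal/mol barrier in electronic energy above the complex of the two partners at ωB97M-V/def2-TZVP//B3LYP-D3(BJ)/def2-SVP in the gas phase. Where does the step end? In the computed profile, it ends with a reaction energy that comes to -10.7 kcal/mol in electronic energy between the minima at the two ends of the path at ωB97M-V/def2-TZVP//B3LYP-D3(BJ)/def2-SVP in the gas phase.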